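Question: how high is the barrier of the cycloaddition `c1ccc([CH:9]=[N+:8]=[N-:2])cc1.CC(=O)[C:1]#[CH:5]>>CC(=O)[C:1]1=[CH:5][C@@H:9](c2ccccc2)[N:8]=[N:2]1`, and how does the number depend on the level at which it is evaluated?

Answer. Two bonds have to be made, and they are named C9-C5 and N2-C1; both are new bonds between the two molecules. The first molecule, `c1ccc([CH:9]=[N+:8]=[N-:2])cc1`, carries a phenyl group on C9, and C9 is joined to N8, which is joined to the terminal N2. The other molecule, `CC(=O)[C:1]#[CH:5]`, has an acetyl group on C1 and a hydrogen on C5. As drawn, C9-N8 drops to a single bond. In the same step the triple bond C5-C1 becomes a double bond. The product `CC(=O)[C:1]1=[CH:5][C@@H:9](c2ccccc2)[N:8]=[N:2]1` holds C1, C5, C9, N8 and N2 in one ring, with the acetyl group still on C1 and the phenyl group still on C9. At the saddle point the reacting atoms form a ring of five atoms. The saddle point and the minima on both sides were optimised at B3LYP-D3(BJ)/def2-SVP; each further level enters as a single point on those structures.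

Three things are open. How high is the barrier at the level of the geometries? What does each of the other levels give for it? By how much does each differ from the starting value?

One convention is needed for the energies: unless something else is named, an energy here is an electronic energy at B3LYP-D3(BJ)/def2-SVP in the gas phase, and a barrier is counted from the separated molecules. For the addition of `[N-]=[N+]=Cc1ccccc1` to `C#CC(C)=O`, the barrier in electronic energy above the separated molecules in the gas phase, always with the saddle point and the minima on both sides as optimised at B3LYP-D3(BJ)/def2-SVP, comes to 7.4 kcal/mol at B3LYP-D3(BJ)/def2-SVP, 13.9 kcal/mol at B3LYP/def2-SVP, 5.4 kcal/mol at B3LYP-D3(BJ)/6-31G(d), 10.4 kcal/mol at M06-2X/6-311+G(d,p), 12.4 kcal/mol at M06-2X/def2-TZVP and 10.6 kcal/mol at ωB97X-D/6-311+G(d,p).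

The reaction energies come next. The level of the geometries yields a reaction energy in electronic energy between the separate, relaxed molecules of the two sides at B3LYP-D3(BJ)/def2-SVP in the gas phase that comes to -52.7 kcal/mol. Among the single points there is a reaction energy in electronic energy between the separate, relaxed molecules of the two sides at B3LYP/def2-SVP//B3LYP-D3(BJ)/def2-SVP in the gas phase that comes to -46.3 kcal/mol. With the second basis set comes a reaction energy in electronic energy between the separate, relaxed molecules of the two sides at B3LYP-D3(BJ)/6-31G(d)//B3LYP-D3(BJ)/def2-SVP in the gas phase that comes to -56.6 kcal/mol. Next stands a reaction energy in electronic energy between the separate, relaxed molecules of the two sides at M06-2X/6-311+G(d,p)//B3LYP-D3(BJ)/def2-SVP in the gas phase that comes to -53.7 kcal/mol. The fifth entry is a reaction energy in electronic energy between the separate, relaxed molecules of the two sides at M06-2X/def2-TZVP//B3LYP-D3(BJ)/def2-SVP in the gas phase that comes to -50.9 kcal/mol. The sixth is a reaction energy in electronic energy between the separate, relaxed molecules of the two sides at ωB97X-D/6-311+G(d,p)//B3LYP-D3(BJ)/def2-SVP in the gas phase that comes to -56.7 kcal/mol.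

Now the shifts of the barrier, in the same order of levels. As for the dispersion term, at B3LYP-D3(BJ)/def2-SVP, in electronic energy, the D3(BJ) dispersion term lowers the barrier, counted from the separated molecules, by 6.5 kcal/mol. In electronic energy in the gas phase, the change from B3LYP-D3(BJ)/def2-SVP to B3LYP-D3(BJ)/6-31G(d)//B3LYP-D3(BJ)/def2-SVP lowers the barrier, counted from the separated molecules, by 1.9 kcal/mol. In electronic energy in the gas phase, the change from B3LYP-D3(BJ)/def2-SVP to M06-2X/6-311+G(d,p)//B3LYP-D3(BJ)/def2-SVP raises the barrier, counted from the separated molecules, by 3.1 kcal/mol. In electronic energy in the gas phase, the change from B3LYP-D3(BJ)/def2-SVP to M06-2X/def2-TZVP//B3LYP-D3(BJ)/def2-SVP raises the barrier, counted from the separated molecules, by 5.0 kcal/mol. In electronic energy in the gas phase, the change from B3LYP-D3(BJ)/def2-SVP to ωB97X-D/6-311+G(d,p)//B3LYP-D3(BJ)/def2-SVP raises the barrier, counted from the separated molecules, by 3.3 kcal/mol.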